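In the alkene `O=C/[CH:4]=[CH:3]/C(F)(F)F`, each of the two reacting carbons bears one hydrogen and one further group: C4 carries an aldehyde group and C3 a trifluoromethyl group. In the peracid `C[C:9](=[O:1])[O:2][OH:8]`, C9 carries a methyl group, holds the carbonyl oxygen O1 by a double bond and is joined by a single bond to O2. O2 is bonded in turn to the outer peroxy oxygen O8, and O8 carries H8. The reaction as drawn is `O=C/[CH:4]=[CH:3]/C(F)(F)F.C[C:9](=[O:1])[O:2][OH:8]>>O=C[C@@H:4]1[C@@H:3](C(F)(F)F)[O:8]1.C[C:9]([OH:1])=[O:2]`. As drawn, from left to right, this step is an epoxidation of an alkene by a peracid (the Prilezhaev reaction).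

O8 is the atom transferred to the alkene. C4-O8 and C3-O8 form, and C4-C3 drops to a single bond. On the peracid side, O8-O2 breaks and O8-H8 breaks. H8 stays within the peracid fragment: H8-O1 is a new bond, which makes O1 a hydroxyl oxygen, and C9-O1 drops to a single bond. O2 now has C9 as its one partner, and O2-C9 rises to a double bond. The methyl group, the aldehyde group and the trifluoromethyl group have no atom among the bonds that change, and all four species are neutral as drawn. New in `O=C[C@H:4]1[O:8][C@@H:3]1C(F)(F)F` is a three-membered ring of C4, C3 and O8, with the aldehyde group on C4 and the trifluoromethyl group on C3. The peracid fragment leaves as the carboxylic acid `CC(=O)O`.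

On geometries from B3LYP-D3(BJ)/def2-SVP throughout: electronic energies in the gas phase, with barriers from the separated molecules. At M06-2X/def2-TZVP this step's barrier is 33.8 kcal/mol, at ωB97M-V/def2-TZVP 31.0 kcal/mol: a move by -2.8 kcal/mol. The class's own record, 149 steps computed alike: a median move of -3.9 kcal/mol, eight of ten from -4.4 kcal/mol to -3.1 kcal/mol: this step lies over the upper end of that span. For a next step of this class computed alike: add the class's median to the barrier at M06-2X/def2-TZVP and allow for 0.8 kcal/mol: so near the sum came to the barrier at ωB97M-V/def2-TZVP in eight of ten or more of these steps. This step's own sum, 29.9 kcal/mol, misses its barrier at ωB97M-V/def2-TZVP by 1.1 kcal/mol: more than the allowance.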